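`Fc1c(F)c(F)c(C[S:6][O:8][CH2:5][C:4]#[CH:2])c(F)c1F`

The ring of atoms in which the bonds change has five members at the saddle point, S6, O8, C5, C4 and C2, and the reaction as drawn is `Fc1c(F)c(F)c(C[S:6][O:8][CH2:5][C:4]#[CH:2])c(F)c1F>>Fc1c(F)c(F)c(C[S@@:6]([CH:2]=[C:4]=[CH2:5])=[O:8])c(F)c1F`. As drawn, from left to right, this step is a [2,3]-sigmatropic rearrangement of a propargylic sulfenate to an allenyl sulfoxide.

The reactant `[CH:2]#[C:4][CH2:5][O:8][S:6]Cc1c(F)c(F)c(F)c(F)c1F` carries two single bonds at sulfur S6, one to O8 and one to a methylene carbon that lies outside the reacting atoms. That methylene carbon stands on a benzene ring whose other five positions each bear a fluorine atom. O8 is joined by a single bond to C5, a methylene carbon with two hydrogens, and C5 is joined by a single bond to C4. C4 and C2 are the two carbons of a terminal triple bond, and C2 carries one hydrogen. Read from sulfur, the reacting atoms make up a chain, S6, O8, C5, C4, C2, and its two ends, S6 and C2, share no bond in the drawn reactant.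

One bond forms and one breaks. C2-S6 is the new bond, and it joins the two ends of the chain. C5-O8 breaks, which leaves O8 bonded to sulfur alone. Three further bonds change their order as drawn: O8-S6 rises to a double bond, C4-C5 rises to a double bond, and C2-C4, a triple bond in the reactant, is a double bond in the product. In the product `[CH2:5]=[C:4]=[CH:2][S@@:6](=[O:8])Cc1c(F)c(F)c(F)c(F)c1F`, S6 is drawn with a defined configuration and now bears O8, C2 and the unchanged methylene carbon, while C2, C4 and C5 make up an allene, with one hydrogen on C2, none on C4 and two on C5.

Both barriers count from the reactant at its lowest located minimum, at B3LYP-D3(BJ)/def2-SVP in the gas phase, with geometries and harmonic frequencies of that level; in this class one molecule passes through the saddle point. Zero-point energy is what a molecule's vibrations keep at absolute zero; a barrier takes in its change from starting point to saddle point. This reaction's barrier: 21.0 kcal/mol in electronic energy, 19.6 kcal/mol with zero-point energy; the correction is -1.4 kcal/mol. Four in five of 66 counted reactions of the class show a correction from -1.8 kcal/mol to -1.3 kcal/mol, median -1.5 kcal/mol. Among these reactions a correction of -1.5 kcal/mol brought the electronic barrier to the one with zero-point energy, within a margin of 0.3 kcal/mol, in at least four cases in five. 21.0 kcal/mol less 1.5 kcal/mol leaves 19.5 kcal/mol; computed: 19.6 kcal/mol; the gap, 0.1 kcal/mol, lies inside the margin.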